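The two dienes differ in one group, and that group stands on a reacting atom. `[CH2:3]=[CH:5]/[CH:6]=[CH:8]/[N+](=O)[O-]` carries a nitro group on C8, and `[CH2:3]=[CH:5]/[CH:6]=[CH:8]/Br` carries a bromine on C8. Both meet the same dienophile, `[CH2:9]=[CH:7]C(=O)OC`, whose ester group stands on C7. C3-C9 and C8-C7 form, so the varied group sits on an atom that gains a bond, and the ester group sits on its new neighbour. C5-C6 rises to a double bond, while C3-C5, C6-C8 and C9-C7 each drop to a single bond. The reacting atoms form a ring of six atoms, and the path taken up for both members is exo, with the ester carbonyl group s-cis to the C9-C7 double bond.

The forecaster reasoned that the nitro group would pull down the diene's occupied pi orbital and drain electron density from C8. It reasoned that joining C8 to the already electron-poor C7 would be a polarity mismatch between two acceptor-bearing carbons. The forecaster thought that bromine would be only mildly withdrawing and would leave the diene roughly as reactive as the parent. The forecaster concluded that the bromo member would have the lower barrier, and it guessed a definite size for the gap between the two.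

Barriers are counted from the separated molecules; unless something else is named they are given in electronic energy, in the gas phase, at ωB97M-V/def2-TZVP//B3LYP-D3(BJ)/def2-SVP. The blind forecast that the bromo member would have the lower barrier does not hold: the barrier in electronic energy above the separated molecules at ωB97M-V/def2-TZVP//B3LYP-D3(BJ)/def2-SVP in the gas phase for the bromo member, 16.7 kcal/mol, is higher than that for the nitro member, 15.5 kcal/mol. As for the size of the gap, the blind forecast of 4.0 kcal/mol for the gap by which the bromo member would lie below the other, both barriers taken in electronic energy above the separated molecules at ωB97M-V/def2-TZVP//B3LYP-D3(BJ)/def2-SVP in the gas phase, came out 5.2 kcal/mol too large. In the calculation, the barrier in electronic energy above the separated molecules at ωB97M-V/def2-TZVP//B3LYP-D3(BJ)/def2-SVP in the gas phase of the bromo member lies 1.2 kcal/mol above that of the nitro member.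

Attention now moves to the transition states, taken one member beside the other. By bond order is meant the Wiberg bond order in the IAO basis, at B3LYP-D3(BJ)/def2-SVP. The varied group sits on C8. The bond to ask about next is C8-C7, then C3-C9 at the other end of the diene. How far has each of these bonds come, and how evenly do they change? The two members are about the same in the mean share of their change in bond order that the two forming bonds have made, the share of its change in bond order that C3-C9 has made, the share of its change in bond order that C8-C7 has made and the synchronicity, all at the transition state. Within the bromo member, C3-C9 is further along than C8-C7 at the transition state of the bromo member. The transition state is early in both members.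

The step ends in a ring of six atoms that carries the ester group on C7 and the varied group on C8. The reaction energy in electronic energy between the separate, relaxed molecules of the two sides at ωB97M-V/def2-TZVP//B3LYP-D3(BJ)/def2-SVP in the gas phase for the nitro member, -48.5 kcal/mol, and that for the bromo member, -48.5 kcal/mol, are about the same. One remaining comparison returns to the barriers, now taken at the level used for the geometries. The barrier in electronic energy above the separated molecules at B3LYP-D3(BJ)/def2-SVP in the gas phase for the nitro member, 8.0 kcal/mol, is lower than that for the bromo member, 9.4 kcal/mol.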